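Given `[H]/[N:4]=[C:8](\C)CC.C[CH2:2][OH:7]>>CC[C:8](C)([NH:4][CH2:2]C)[OH:7]`, in which C2-N4 and O7-C8 have to form and C2-O7 has to break, how high is the barrier of this step, and where does it stand among its like? In this step a carbon-nitrogen bond forms, a carbon-oxygen bond forms, a carbon-oxygen bond breaks and a carbon-nitrogen double bond becomes a single bond; the steps of its class, steps that start from two molecules, taken from a public data set and computed anew, all share this pattern of bonds between the same elements. In the steps of one class the same bonds change and the same ones share an atom; the members have at most 10 non-hydrogen atoms. One molecule is an imine: C8 carries a methyl group and an ethyl group and is doubly bonded to N4, and N4 carries one hydrogen. The other molecule is ethanol: C2 is its methylene carbon, carrying a methyl group and two hydrogens, and it is singly bonded to O7, the hydroxyl oxygen, which carries one hydrogen. At the saddle point C2, N4, C8 and O7 are the ring of four reacting atoms, and C8-N4 drops to a single bond in the same step. New in the product are an ethyl group on N4 and a hydroxyl group on C8: N4, now an amine nitrogen, bears C2, C8 and one hydrogen, and C8 is a saturated carbon bearing N4, O7, a methyl group and an ethyl group. On geometries from B3LYP-D3(BJ)/def2-SVP throughout: electronic energies in the gas phase, with barriers from the separated molecules. At B3LYP-D3(BJ)/def2-SVP this step's barrier is 73.3 kcal/mol, at ωB97M-V/def2-TZVP 78.0 kcal/mol: a move by +4.7 kcal/mol. The class's own record, 70 steps computed alike: a median move of +4.3 kcal/mol, eight of ten from +2.3 kcal/mol to +7.9 kcal/mol: this step lies inside that span. What carries over to a next step computed alike is the barrier at B3LYP-D3(BJ)/def2-SVP plus the class's median, with an allowance of 3.6 kcal/mol, as an estimate of the barrier at ωB97M-V/def2-TZVP: it held in eight of ten or more of these steps. This step's own barriers, 73.3 kcal/mol at B3LYP-D3(BJ)/def2-SVP and 78.0 kcal/mol at ωB97M-V/def2-TZVP, differ by 4.7 kcal/mol; with the median added the sum reads 77.6 kcal/mol and misses by 0.4 kcal/mol: within the allowance. The 70 steps counted include this step.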